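How far does the barrier of this step differ from one level of theory to the next?

Start with what is drawn: `CC[C:1]#[N+:6][CH2-:7].COC(=O)O[CH:3]=[CH2:2]>>CC[C:1]1=[N:6][CH2:7][C@@H:3](OC(=O)OC)[CH2:2]1`. In the molecule on the left, C1 carries an ethyl group and is triply bonded to N6, which has a formal plus charge; N6 is joined to C7, a methylene end with a formal minus charge. In the molecule on the right, C3 carries the oxygen of a methyl carbonate group, and C2 is the methylene end of the double bond. The drawn product has no formal charges. The step drawn here, read from left to right, is a 1,3-dipolar cycloaddition of a nitrile ylide to an alkene. Two new bonds form, C1-C2 and C7-C3, C1-N6 goes from a triple to a double bond, and C2-C3 drops to a single bond. Reading round the product, C1, N6, C7, C3 and C2 make a five-membered ring, with the ethyl group on C1 and the carbonate group on C3.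

The saddle point and the minima on both sides were optimised at B3LYP-D3(BJ)/def2-SVP, and every other level is a single point on those structures. So what does each other level do to the barrier, which way does each shift go, and what barrier stands at each level?

Unless the sentence names something else, read every energy as electronic energy at B3LYP-D3(BJ)/def2-SVP in the gas phase and every barrier as measured from the separated molecules.

Begin by changing the basis set alone. Set against B3LYP-D3(BJ)/def2-SVP, B3LYP-D3(BJ)/6-31G(d)//B3LYP-D3(BJ)/def2-SVP lowers the barrier, counted from the separated molecules, by 1.3 kcal/mol; both barriers are in electronic energy in the gas phase. Now keep that basis set and change the functional. Set against B3LYP-D3(BJ)/def2-SVP, M06-2X/6-31G(d)//B3LYP-D3(BJ)/def2-SVP moves the barrier, counted from the separated molecules, by 0.3 kcal/mol: the two values count as about the same; both barriers are in electronic energy in the gas phase. Next, keep that functional and change the basis set. Set against B3LYP-D3(BJ)/def2-SVP, M06-2X/def2-TZVP//B3LYP-D3(BJ)/def2-SVP raises the barrier, counted from the separated molecules, by 2.9 kcal/mol; both barriers are in electronic energy in the gas phase. The series ends with a further functional on that same basis set. Set against B3LYP-D3(BJ)/def2-SVP, ωB97M-V/def2-TZVP//B3LYP-D3(BJ)/def2-SVP raises the barrier, counted from the separated molecules, by 2.8 kcal/mol; both barriers are in electronic energy in the gas phase.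

And the barriers themselves, in that order? The calculation gives the saddle point a 2.9 kcal/mol barrier at B3LYP-D3(BJ)/def2-SVP in the gas phase, in electronic energy, above the separated molecules. What stands at the next level, where two starting points are in use? There the saddle point has a 1.6 kcal/mol barrier at B3LYP-D3(BJ)/6-31G(d)//B3LYP-D3(BJ)/def2-SVP in the gas phase, in electronic energy, above the separated molecules, and beside it stands a 10.8 kcal/mol barrier at B3LYP-D3(BJ)/6-31G(d)//B3LYP-D3(BJ)/def2-SVP in the gas phase, in electronic energy, above the complex of the two partners. One caution: in a basis of this size each partner borrows the other's basis functions once the two are close, which lowers the complex and the transition state by a few kcal/mol against the separated molecules (basis-set superposition).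

Now the three remaining levels. The next one gives a 3.2 kcal/mol barrier at M06-2X/6-31G(d)//B3LYP-D3(BJ)/def2-SVP in the gas phase, in electronic energy, above the separated molecules. Its neighbour in the series has a 5.8 kcal/mol barrier at M06-2X/def2-TZVP//B3LYP-D3(BJ)/def2-SVP in the gas phase, in electronic energy, above the separated molecules. The series closes with a 5.7 kcal/mol barrier at ωB97M-V/def2-TZVP//B3LYP-D3(BJ)/def2-SVP in the gas phase, in electronic energy, above the separated molecules.

Now the reaction energies, in that order. For the drawn step, the calculation opens with a reaction energy of -73.3 kcal/mol at B3LYP-D3(BJ)/def2-SVP in the gas phase, in electronic energy, between the separate, relaxed molecules of the two sides. Next stands a reaction energy of -77.0 kcal/mol at B3LYP-D3(BJ)/6-31G(d)//B3LYP-D3(BJ)/def2-SVP in the gas phase, in electronic energy, between the separate, relaxed molecules of the two sides. Then comes a reaction energy of -83.6 kcal/mol at M06-2X/6-31G(d)//B3LYP-D3(BJ)/def2-SVP in the gas phase, in electronic energy, between the separate, relaxed molecules of the two sides. After that, the computed value is a reaction energy of -76.4 kcal/mol at M06-2X/def2-TZVP//B3LYP-D3(BJ)/def2-SVP in the gas phase, in electronic energy, between the separate, relaxed molecules of the two sides. The series of reaction energies ends with a reaction energy of -80.5 kcal/mol at ωB97M-V/def2-TZVP//B3LYP-D3(BJ)/def2-SVP in the gas phase, in electronic energy, between the separate, relaxed molecules of the two sides.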